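`C1CC1[N+:2](=[CH2:4])[O-:9].c1coc([C:7]#[N:6])n1>>c1coc([C:7]2=[N:6][CH2:4][N:2](C3CC3)[O:9]2)n1`

`C1CC1[N+:2](=[CH2:4])[O-:9].Clc1cccc([C:7]#[N:6])c1>>Clc1cccc([C:7]2=[N:6][CH2:4][N:2](C3CC3)[O:9]2)c1`

As drawn, from left to right, either reaction is a 1,3-dipolar cycloaddition of a nitrone to a cyano group.

Same in both: the nitrone `C1CC1[N+:2](=[CH2:4])[O-:9]`. Its central atom N2 carries a formal positive charge and bears a cyclopropyl ring, a double bond to the methylene carbon C4 and a single bond to O9, which carries the formal negative charge. C4, N2 and O9 are the three-atom unit that reacts. The other partner brings a cyano group, C7 triple-bonded to N6: in the oxazol-2-yl member it is `c1coc([C:7]#[N:6])n1`, in the 3-chlorophenyl member `Clc1cccc([C:7]#[N:6])c1`.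

The bond changes read alike for both members. C4-N6 forms, and O9-C7 forms. No bond is drawn as breaking outright. C4-N2 drops to a single bond, and N6-C7 goes from triple to double. The formal charges on N2 and O9 are gone in the drawn products.

The one group that is changed stands on C7, an atom of the new bond O9-C7. In the oxazol-2-yl member it is an oxazole ring, a five-membered ring holding one oxygen and one nitrogen, joined to C7 through the carbon that lies between those two. In the 3-chlorophenyl member it is a benzene ring joined to C7, with a chlorine on the ring carbon meta to that link.

The products are `c1coc([C:7]2=[N:6][CH2:4][N:2](C3CC3)[O:9]2)n1` and `Clc1cccc([C:7]2=[N:6][CH2:4][N:2](C3CC3)[O:9]2)c1`: each has a new five-membered ring running O9, N2, C4, N6, C7, with the double bond between C7 and N6, the cyclopropyl ring still on N2 and the varied group still on C7.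

Both members' barriers are counted from the separated molecules; the geometries come from the gas phase for both media; every barrier below is an electronic energy at B3LYP-D3(BJ)/def2-SVP; gaps of 1.0 kcal/mol or less are left uncalled.

In the gas phase, the oxazol-2-yl member has a barrier of 9.5 kcal/mol and the 3-chlorophenyl member one of 9.2 kcal/mol: 0.3 kcal/mol apart, and so too close to call.

For the oxazol-2-yl member the barrier in a conductor-like polarizable continuum model of acetonitrile is 12.5 kcal/mol, for the 3-chlorophenyl member it is 13.6 kcal/mol; between the two lies a gap of 1.1 kcal/mol, the oxazol-2-yl member being the lower.

Set against the gas phase, the conductor-like model of acetonitrile moves the oxazol-2-yl member's barrier by +3.0 kcal/mol and the 3-chlorophenyl member's by +4.4 kcal/mol; the gap, the 3-chlorophenyl member's barrier less the oxazol-2-yl member's, goes from -0.3 kcal/mol to +1.1 kcal/mol: a move of 1.4 kcal/mol.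

Across 36 counted pairs of 31 reactions in this class, by size, the median move is 4.1 kcal/mol for a barrier and 1.1 kcal/mol for a gap, and eight gaps of ten move by 2.8 kcal/mol or less; 26 of the pairs have a gap that is called in the gas phase: in the conductor-like model of acetonitrile the order is kept in 23 of these, turned round in none and too close to call in 3; the count takes in this pair too.

Turning to a further pair of the class, what the gap is in the gas phase serves as the estimate in the conductor-like model of acetonitrile, and eight of ten stay within 2.8 kcal/mol of that; the barriers themselves move at least twice as far: 4.1 kcal/mol in the median against 1.1 kcal/mol; the 2.8 kcal/mol comes from the spread of the gaps' moves and says nothing of the error of the continuum model.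

Here the gap moves by 1.4 kcal/mol, which is within the allowance of 2.8 kcal/mol; in the gas phase the two are too close to call; in the conductor-like model of acetonitrile the oxazol-2-yl member has the lower barrier.

How often such an estimate holds was counted on some computed cases of the class; for further cases it may hold less often.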